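`N#C[C:4]#[N+:3][O-:6].N#C[C:5]1=[CH:9]CCC1=O>>N#C[C:4]1=[N:3][O:6][C@@H:9]2CCC(=O)[C@:5]12C#N`

`N#C[C:4]#[N+:3][O-:6].C[C:5]1=[CH:9]CCC1=O>>C[C@:5]12C(=O)CC[C@H:9]1[O:6][N:3]=[C:4]2C#N`

The two reactions shown share their class: either one, taken from left to right as drawn, is a 1,3-dipolar cycloaddition of a nitrile oxide to an alkene.

Both reactions use the same nitrile oxide: on the left-hand side of each stands the chain of C4, N3 and O6, with a C4-N3 triple bond, a positive formal charge on N3, a negative one on O6, and a cyano group on C4. Its partner in both is a five-membered ring ketone with a C5-C9 double bond; C5 is the ring carbon joined to the ketone carbon, and C9 carries one hydrogen. On the right-hand side of each reaction stands one molecule with two rings that share C5-C9: the five-membered ketone ring and a new five-membered ring of C4, N3, O6, C9 and C5. Two bonds form, C4-C5 and O6-C9. C5-C9 drops to a single bond, C4-N3 is a double bond on the right, and the formal charges on N3 and O6 are gone. The one changed group is on C5: a cyano group in the cyano member, a methyl group in the methyl member. It stands directly on an atom whose bonds change: on the left at one end of the double bond, on the right on a ring-fusion carbon that also holds the new C4-C5 bond.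

For both members the reaction energy is taken between the separate, relaxed molecules of the two sides, right-hand side less left-hand side; two reaction energies within 1.0 kcal/mol of each other are too close to call; otherwise the more negative one is named as the lower; reactants and products keep their gas-phase structures, and the solvent model is applied to these in a single-point calculation; only the medium changes; the reaction energies stay electronic and at B3LYP-D3(BJ)/def2-SVP. The cyano member has a reaction energy of -29.9 kcal/mol in the gas phase, the methyl member one of -36.7 kcal/mol; the methyl member's reaction energy is the lower of the two, by 6.8 kcal/mol. The reaction energies in a conductor-like polarizable continuum model of toluene are -29.6 kcal/mol (the cyano member) and -37.6 kcal/mol (the methyl member); the two differ by 8.0 kcal/mol, with the methyl member the lower. The difference, the methyl member's reaction energy less the cyano member's, is what a formal exchange would cost or give: the methyl member's reaction forwards together with the cyano member's backwards. From the gas phase to the conductor-like model of toluene, +0.3 kcal/mol is the shift of the cyano member's reaction energy and -0.9 kcal/mol that of the methyl member's; that takes the difference from -6.8 kcal/mol to -8.0 kcal/mol: a change of 1.2 kcal/mol. Within the class (865 counted pairs from 961 reactions), the median sizes are 0.4 kcal/mol for the shift of a reaction energy and 0.3 kcal/mol for the change of a difference; in eight pairs out of ten the change stays at 0.7 kcal/mol or less; a lower member is named in the gas phase in 624 pairs; in the conductor-like model of toluene that member stays lower in 589, gives way in none, and the call is too close in 35; this pair is part of that count. Given a further pair from this class, take the difference in the conductor-like model of toluene to be its value in the gas phase: within 0.7 kcal/mol of that value eight times out of ten; of the 624 ranked pairs the ranking survives in 589; single reaction energies are shifted more, but less than twice as much: 0.4 kcal/mol against 0.3 kcal/mol in the median; the 0.7 kcal/mol reflects how the differences scatter, not how accurate the continuum model is. The rule, applied to this pair, misses by 1.2 kcal/mol, outside the 0.7 kcal/mol allowed; and the methyl member keeps the lower reaction energy from the gas phase to the conductor-like model of toluene.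

How often such an estimate holds was counted on some computed cases of the class; for further cases it may hold less often.

With the geometries unchanged, a better level, ωB97M-V/def2-TZVP, gives gas-phase reaction energies of -40.4 kcal/mol for the cyano member and -46.9 kcal/mol for the methyl member.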